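What barrier and reaction energy does the calculation give at each of five levels of theory for the step `COC(=O)[C:1]1=[C:9](COC(C)=O)[CH2:4][N:8]=[N:6][CH2:7]1>>COC(=O)[C:1]([C:9](COC(C)=O)=[CH2:4])=[CH2:7].[N:8]#[N:6]`?

The reactant is a six-membered ring that runs through C1, C9, C4, N8, N6 and C7. The ester group sits on C1 and the acetoxymethyl group on C9, and these two carbons share the ring's carbon-carbon double bond. Each of them has a methylene neighbour in the ring: C7 stands next to C1, and C4 stands next to C9. These methylene carbons carry the two nitrogens, C7 bonded to N6 and C4 bonded to N8, while N6 and N8 are joined by a double bond.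

Two bonds break, C4-N8 and C7-N6. In the drawn product, C4-C9 rises to a double bond, C1-C7 rises to a double bond, N6-N8 rises to a triple bond, and C9-C1 drops to a single bond. The two ring nitrogens leave as `N#N`, and the six-membered ring opens to `[CH2:4]=[C:9](COC(C)=O)[C:1](=[CH2:7])C(=O)OC`, which still bears the ester group on C1 and the acetoxymethyl group on C9. The step drawn here, read from left to right, is a retro-Diels-Alder loss of dinitrogen from a 3,6-dihydropyridazine to a diene.

The saddle point and the minima on both sides were optimised at B3LYP-D3(BJ)/def2-SVP in the gas phase, and every other level is a single point on those geometries. How high is the barrier at the level of the optimisation, and what reaction energy comes with it? Unless something else is named, an energy here is an electronic energy at B3LYP-D3(BJ)/def2-SVP in the gas phase, and a barrier is counted from the reactant at its lowest located minimum. For this ring, the calculation has a barrier in electronic energy above the reactant at its lowest located minimum at B3LYP-D3(BJ)/def2-SVP in the gas phase that comes to 9.2 kcal/mol. Across the whole step stands a reaction energy in electronic energy between the separate, relaxed molecules of the two sides at B3LYP-D3(BJ)/def2-SVP in the gas phase that comes to -27.9 kcal/mol.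

What does B3LYP-D3(BJ)/def2-TZVP give, with the basis set changed? On those geometries, the step has a barrier in electronic energy above the reactant at its lowest located minimum at B3LYP-D3(BJ)/def2-TZVP//B3LYP-D3(BJ)/def2-SVP in the gas phase that comes to 7.9 kcal/mol. Set against B3LYP-D3(BJ)/def2-SVP, B3LYP-D3(BJ)/def2-TZVP//B3LYP-D3(BJ)/def2-SVP lowers the barrier, counted from the reactant at its lowest located minimum, by 1.3 kcal/mol, both in electronic energy in the gas phase. For the whole step, the figure is a reaction energy in electronic energy between the separate, relaxed molecules of the two sides at B3LYP-D3(BJ)/def2-TZVP//B3LYP-D3(BJ)/def2-SVP in the gas phase that comes to -33.7 kcal/mol.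

And B3LYP/6-31G(d)? Here the ring opens with a barrier in electronic energy above the reactant at its lowest located minimum at B3LYP/6-31G(d)//B3LYP-D3(BJ)/def2-SVP in the gas phase that comes to 11.8 kcal/mol. Set against B3LYP-D3(BJ)/def2-SVP, B3LYP/6-31G(d)//B3LYP-D3(BJ)/def2-SVP raises the barrier, counted from the reactant at its lowest located minimum, by 2.6 kcal/mol, both in electronic energy in the gas phase. The loss of the nitrogen molecule then carries a reaction energy in electronic energy between the separate, relaxed molecules of the two sides at B3LYP/6-31G(d)//B3LYP-D3(BJ)/def2-SVP in the gas phase that comes to -28.3 kcal/mol.

Two further functionals remain, and PBE0-D3(BJ)/def2-SVP is the next to ask about. The answer for the saddle point is a barrier in electronic energy above the reactant at its lowest located minimum at PBE0-D3(BJ)/def2-SVP//B3LYP-D3(BJ)/def2-SVP in the gas phase that comes to 13.8 kcal/mol. Set against B3LYP-D3(BJ)/def2-SVP, PBE0-D3(BJ)/def2-SVP//B3LYP-D3(BJ)/def2-SVP raises the barrier, counted from the reactant at its lowest located minimum, by 4.7 kcal/mol, both in electronic energy in the gas phase. The two sides of the step are separated by a reaction energy in electronic energy between the separate, relaxed molecules of the two sides at PBE0-D3(BJ)/def2-SVP//B3LYP-D3(BJ)/def2-SVP in the gas phase that comes to -19.3 kcal/mol.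

What remains is M06-2X/def2-TZVP. On the same geometries, the saddle point carries a barrier in electronic energy above the reactant at its lowest located minimum at M06-2X/def2-TZVP//B3LYP-D3(BJ)/def2-SVP in the gas phase that comes to 10.2 kcal/mol. The two sides of the step then stand apart by a reaction energy in electronic energy between the separate, relaxed molecules of the two sides at M06-2X/def2-TZVP//B3LYP-D3(BJ)/def2-SVP in the gas phase that comes to -35.0 kcal/mol.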